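The alkyne `CN(C)C(=O)[C:6]#[CH:5]` carries a hydrogen on C5 and the dimethylamide group on C6, bound through its carbonyl carbon. Its partner `[N-:1]=[N+:3]=[O:4]` is a chain of three atoms with no further group: N1 at one end with the formal negative charge, N3 in the middle with the formal positive charge, and O4 at the other end.

How do the two molecules meet as drawn? The whole reaction is `[N-:1]=[N+:3]=[O:4].CN(C)C(=O)[C:6]#[CH:5]>>CN(C)C(=O)[c:6]1[n:1][n:3][o:4][cH:5]1`.

As drawn, from left to right, this step is a 1,3-dipolar cycloaddition of nitrous oxide to an alkyne.

What stands on the product side? The single molecule `CN(C)C(=O)[c:6]1[n:1][n:3][o:4][cH:5]1` holds a five-membered ring, running C6, N1, N3, O4, C5 and back to C6.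

Which bonds are new? Two bonds form: O4-C5, from the oxygen end of the chain to the carbon bearing hydrogen, and N1-C6, from the nitrogen end to the carbon bearing the amide.

What is gone? No bond breaks as drawn. C5-C6 is a triple bond in the alkyne and a ring bond in the product. O4-N3 and N3-N1 are double bonds in the chain and ring bonds in the product. The formal charges on N1 and N3 are absent from the product.

By reaction energy is meant the difference between the separate, relaxed molecules of the two sides; both levels are run on one set of geometries, from B3LYP-D3(BJ)/def2-SVP; electronic energies in the gas phase are used throughout.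

This step's reaction energy reads -46.5 kcal/mol at B3LYP-D3(BJ)/def2-SVP and -40.1 kcal/mol at B3LYP-D3(BJ)/def2-TZVP; the shift is +6.4 kcal/mol.

Over 119 counted steps of this class, the median shift is +5.8 kcal/mol and eight of ten fall between +5.3 kcal/mol and +6.3 kcal/mol; this step, one of those counted, lies over that span.

For a further step in this class, the reaction energy at B3LYP-D3(BJ)/def2-TZVP is estimated as the one at B3LYP-D3(BJ)/def2-SVP plus 5.8 kcal/mol, allowing 0.5 kcal/mol, as far as that span reaches from the median; the margin is on the shift between the two levels alone, not on how accurate either level is.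

On this step: -46.5 kcal/mol plus 5.8 kcal/mol gives -40.7 kcal/mol, where B3LYP-D3(BJ)/def2-TZVP gives -40.1 kcal/mol; the two values lie 0.6 kcal/mol apart, outside the margin; if the 5.8 kcal/mol is left out, the gap comes to 6.4 kcal/mol.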